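Start with the two molecules as drawn. The diene `C[C:2](=[CH2:8])/[CH:1]=[CH:9]/Cl` has a methyl group on C2, an unsubstituted methylene end at C8, and a chlorine on the other end, C9. Between them stands C1, which carries only hydrogen. The alkene partner `NC(=O)[CH:6]=[CH2:3]` has a primary amide group on C6 and a plain methylene end at C3.

The product `C[C:2]1=[CH:1][C@H:9](Cl)[C@H:6](C(N)=O)[CH2:3][CH2:8]1` is a six-membered carbon ring. To get there, two new bonds are needed: C8-C3 forms between the two methylene ends, and C9-C6 forms between the carbon that bears chlorine and the carbon that bears the amide group. Chlorine and amide thus end up on neighbouring ring carbons. In the same step C8-C2 drops to a single bond, C1-C9 drops to a single bond, C3-C6 drops to a single bond, and C2-C1 rises to a double bond, so the methyl group ends up on the ring's one remaining double bond.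

At the saddle point the reacting atoms form a ring of six atoms, the diene is s-cis, and the approach is endo. All structures were optimised once, at B3LYP-D3(BJ)/def2-SVP; each further level is a single point on those same structures.

Two things are open for somebody who wants to quote a barrier for this step. How high is the climb from the two separate molecules? And what does the choice among these levels do to that number?

A word on conventions comes before any energy: the level is B3LYP-D3(BJ)/def2-SVP in the gas phase and the energies are given in electronic energy, unless something else is named; a barrier is counted from the separated molecules.

The shifts come ahead of the barriers, starting with the change of basis set alone. For this saddle point, going from B3LYP-D3(BJ)/def2-SVP to B3LYP-D3(BJ)/def2-TZVP//B3LYP-D3(BJ)/def2-SVP, in electronic energy in the gas phase, raises the barrier, counted from the separated molecules, by 5.0 kcal/mol. Next in line, going from B3LYP-D3(BJ)/def2-SVP to PBE0-D3(BJ)/def2-TZVP//B3LYP-D3(BJ)/def2-SVP, in electronic energy in the gas phase, raises the barrier, counted from the separated molecules, by 2.4 kcal/mol. Then going from B3LYP-D3(BJ)/def2-SVP to M06-2X/6-31G(d)//B3LYP-D3(BJ)/def2-SVP, in electronic energy in the gas phase, raises the barrier, counted from the separated molecules, by 3.5 kcal/mol. As for the remaining level, going from B3LYP-D3(BJ)/def2-SVP to ωB97M-V/def2-TZVP//B3LYP-D3(BJ)/def2-SVP, in electronic energy in the gas phase, raises the barrier, counted from the separated molecules, by 8.0 kcal/mol.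

Now the barriers themselves, in that order. The optimisation level itself yields a barrier of 7.6 kcal/mol in electronic energy above the separated molecules at B3LYP-D3(BJ)/def2-SVP in the gas phase. The single point with the second basis set has a barrier of 12.6 kcal/mol in electronic energy above the separated molecules at B3LYP-D3(BJ)/def2-TZVP//B3LYP-D3(BJ)/def2-SVP in the gas phase. The next calculation returns a barrier of 10.0 kcal/mol in electronic energy above the separated molecules at PBE0-D3(BJ)/def2-TZVP//B3LYP-D3(BJ)/def2-SVP in the gas phase. After that comes a barrier of 11.1 kcal/mol in electronic energy above the separated molecules at M06-2X/6-31G(d)//B3LYP-D3(BJ)/def2-SVP in the gas phase. The list of barriers closes with a barrier of 15.6 kcal/mol in electronic energy above the separated molecules at ωB97M-V/def2-TZVP//B3LYP-D3(BJ)/def2-SVP in the gas phase.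

How much energy is set free once the ring is closed? The starting level has a reaction energy in electronic energy between the separate, relaxed molecules of the two sides at B3LYP-D3(BJ)/def2-SVP in the gas phase that comes to -49.1 kcal/mol. The computed value next in the series is a reaction energy in electronic energy between the separate, relaxed molecules of the two sides at B3LYP-D3(BJ)/def2-TZVP//B3LYP-D3(BJ)/def2-SVP in the gas phase that comes to -40.4 kcal/mol. Then there is a reaction energy in electronic energy between the separate, relaxed molecules of the two sides at PBE0-D3(BJ)/def2-TZVP//B3LYP-D3(BJ)/def2-SVP in the gas phase that comes to -51.1 kcal/mol. The fourth entry is a reaction energy in electronic energy between the separate, relaxed molecules of the two sides at M06-2X/6-31G(d)//B3LYP-D3(BJ)/def2-SVP in the gas phase that comes to -52.4 kcal/mol. The fifth is a reaction energy in electronic energy between the separate, relaxed molecules of the two sides at ωB97M-V/def2-TZVP//B3LYP-D3(BJ)/def2-SVP in the gas phase that comes to -47.9 kcal/mol.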